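The forecaster could see the drawn structures and which bonds change; it could see no number of the calculation. The step as drawn is `C[C:1](/[C:6](N)=[CH:9]/N)=[C:3](/C)N>>C[C:1]1=[C:6](N)[CH:9](N)[C:3]1(C)N`.

What do the structures say? The open chain runs C3, C1, C6, C9, with double bonds at C1-C3 and C6-C9 and a single bond at C6-C1 between them. C1 carries a methyl group, C3 a methyl and an amino group, C6 an amino group, and C9 an amino group and a hydrogen. In the drawn product C3-C9 forms and closes a ring of four carbons. C6-C1 rises to a double bond, while C1-C3 and C6-C9 each drop to a single bond.

What kind of step is this? The forecaster reasoned that the diene closes thermally in a four-electron electrocyclic reaction.

Where on the path should the transition state sit? The forecaster argued that building a four-membered ring with a fully substituted carbon at C3 would cost energy. It also thought that the reactant would lose conjugation between its two enamine units. The forecaster reasoned that a clearly uphill closure should resemble its product at the top, and it concluded that the transition state would be late.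

How long should the new bond be there? The forecaster pictured C3-C9 well short of the separation in the open diene. It expected the bond to stay far longer than a single bond.

How high should the barrier be? The forecaster reasoned from the unsubstituted closure as its baseline. It expected the amino groups on the termini to take somewhat off. It thought the packed substituents would add some back.

Does the path stop anywhere on the way? The path runs in one stage.

How high is the climb? What follows is electronic energy at B3LYP-D3(BJ)/def2-SVP in the gas phase wherever nothing else is named, with each barrier counted from the minimum at the reactant end of the path. A first figure is a barrier in electronic energy above the minimum at the reactant end of the path at M06-2X/def2-TZVP//B3LYP-D3(BJ)/def2-SVP in the gas phase that comes to 31.8 kcal/mol. A second figure is a barrier in electronic energy above the minimum at the reactant end of the path at ωB97M-V/def2-TZVP//B3LYP-D3(BJ)/def2-SVP in the gas phase that comes to 30.5 kcal/mol. The third figure is a barrier in electronic energy above the minimum at the reactant end of the path at B3LYP-D3(BJ)/def2-SVP in the gas phase that comes to 28.6 kcal/mol. The blind forecast of 40.0 kcal/mol for the barrier in electronic energy above the minimum at the reactant end of the path at B3LYP-D3(BJ)/def2-SVP in the gas phase was 11.4 kcal/mol too high. The step as a whole carries a 9.7 kcal/mol reaction energy in electronic energy between the minima at the two ends of the path at B3LYP-D3(BJ)/def2-SVP in the gas phase.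

What of the distance across the new bond? The optimised structures have C3-C9 measuring 1.60 Å at the product end of the path and C3-C9 measuring 2.17 Å at the transition state. The forecast of 2.15 Å for C3-C9 was 0.02 Å too short, which counts as a hit.

What happens on the atoms and bonds themselves? Here by bond order is meant the Wiberg bond order in the IAO basis, by charge the IAO charge. At one end of the new bond stands C9 with a charge of -0.06 e at the reactant end of the path, beside C9 with a charge of -0.10 e at the transition state. At the other end stands C3 with a charge of 0.11 e at the reactant end of the path, beside C3 with a charge of 0.11 e at the transition state.

How far has each bond moved? The new bond has a C3-C9 bond order of 0.44, and C3-C9 has made 46% of its change in bond order. The other three stand at a C6-C9 bond order of 1.21, a C6-C1 bond order of 1.49 and a C1-C3 bond order of 1.20. The blind forecast that the transition state would be late does not hold: the transition state is central.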